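At the reactant end of the path, before any bond has started to change, two separate molecules are present, and no atom of the one is bonded to an atom of the other. The step runs as `FC(F)(F)c1ccc([N:9]=[N+:6]=[N-:2])cc1.C[C:7]#[CH:3]>>C[c:7]1[n:9](-c2ccc(C(F)(F)F)cc2)[n:6][n:2][cH:3]1`. The step drawn here, read from left to right, is a 1,3-dipolar cycloaddition of an azide to an alkyne.

What is the azide? It is `FC(F)(F)c1ccc([N:9]=[N+:6]=[N-:2])cc1`, a benzene ring with a chain of three nitrogen atoms on one carbon and a trifluoromethyl group on the carbon opposite. N9 is the chain atom bonded to the ring. N6 is the middle atom, with the formal positive charge, and N2 is the terminal atom, with the formal negative charge. N9-N6 and N6-N2 are both drawn as double bonds.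

What is the alkyne? It is `C[C:7]#[CH:3]`, propyne. Its triple bond is C7-C3. C7 carries a methyl group, and C3 is the terminal carbon, with one hydrogen.

Which bonds are new? Two bonds form, N9-C7 and N2-C3. N9-C7 joins the nitrogen that carries the benzene ring to the carbon that carries the methyl group. N2-C3 joins the terminal nitrogen to the terminal carbon. Each end of the azide chain thus attaches to one end of the alkyne.

Which bonds break? None does. N9-N6, N6-N2 and C7-C3 stay in place, their computed bond orders go down along the step, and all three end as bonds of the new ring.

What stands at the product end? The product is `C[c:7]1[n:9](-c2ccc(C(F)(F)F)cc2)[n:6][n:2][cH:3]1`, a triazole. Its ring runs through C7, N9, N6, N2 and C3, and C3 is bonded back to C7.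

What do the reacting atoms bear? C7 keeps its methyl group, C3 keeps its hydrogen, and N9 keeps the benzene ring. N6 and N2 carry no group. In the product the methyl group and the benzene ring sit on neighbouring ring atoms, C7 and N9. The trifluoromethyl group stands at no reacting atom: it sits on the benzene carbon opposite the one bonded to N9.

What lies between the two ends? One saddle point, at which the reacting atoms form a ring of five atoms.

At B3LYP-D3(BJ)/def2-SVP in the gas phase: electronic energies, counted from the complex of the two partners; a bond's progress is the share made of its change in Wiberg bond order between the path's two ends. The barrier comes to 20.2 kcal/mol, the reaction energy to -62.8 kcal/mol. At the saddle point N9-C7 measures 2.31 Å (bond order 0.23) and N2-C3 measures 2.06 Å (bond order 0.36).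

At the saddle point the two forming bonds have come 23% of their way on the mean; its class, 145 steps computed alike, has a median of 22%, with eight of ten from 21% to 24%: this step lies at the upper edge of that span. Up to a reaction energy of -66.6 kcal/mol, their median, these steps make up the more downhill half, with saddle points at a median of 21%; the other half at 22%: in this class the two halves do not part clearly; this step is of the less downhill half. Its class beside two others computed alike, in the order of their median reaction energies; each gives that median and the median of how far the bonds have come at the saddle points: this step's class, 145 steps: -66.6 kcal/mol, 22%; a hetero-Diels-Alder reaction of a diene with a heterodienophile, 614 steps: -15.4 kcal/mol, 43%; a Cope rearrangement, 509 steps: -2.0 kcal/mol, 49%.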